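Let us begin with what the forecaster could see: the structures, the bonds that change, the level, the medium and the question put to it. What it could not see is any number of the calculation. We put the same drawing on the board, `N#Cc1ccc(-c2cc[c:1](-[c:2]3[n:8][o:3][c:4](=O)[o:6]3)o2)cc1>>N#Cc1ccc(-c2cc[c:1]([N:8]=[C:2]=[O:6])o2)cc1.O=[C:4]=[O:3]`, and we read it as it stands. The reactant is a furan with a substituent on each of the two carbons next to its oxygen. One substituent is an aryl ring that bears the cyano group. The other is a five-membered ring with three heteroatoms. Going round that ring from the furan side, we meet C2, N8, O3, C4 and O6, and then C2 again. C4 carries a carbonyl oxygen of its own, and the furan carbon joined to C2 is C1. On the right of the arrow, N8 is bonded to C1, C2 stands between N8 and O6, and C4 has left with O3 and its carbonyl oxygen as carbon dioxide. C1-N8 forms, and C1-C2, N8-O3 and C4-O6 break. O3-C4 and C2-O6 rise to double bonds. So the furan carbon changes partners, from C2 to N8.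

The step drawn here, read from left to right, is a loss of carbon dioxide from a dioxazolone to an isocyanate (the Lossen type).

We retrace how the forecaster reasoned from these drawings. The forecaster judged the furan carbon to be electron rich and expected it to migrate readily. It reasoned that the furan's donating character should put the barrier somewhat under that of a plain phenyl migrant. The forecaster thought the driving force would be large because a stable carbon dioxide molecule and cumulated double bonds would replace a ring with a weak nitrogen-oxygen bond. It expected the N8-O3 bond to give way first. The forecaster concluded that the transition state should be early and should look like the reactant. It expected C1-C2 to have stretched at that point, and it pictured the C1-N8 contact as still long.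

Now we open the calculation, and we agree on the terms before any energy goes on the board. The setting, unless another is named: enthalpy, ωB97M-V/def2-TZVP//B3LYP-D3(BJ)/def2-SVP, the gas phase, with a barrier measured from the minimum at the reactant end of the path. We ask how the two ends of the path stand to each other, and the calculation sets down a reaction energy that comes to -44.4 kcal/mol in enthalpy between the minima at the two ends of the path at ωB97M-V/def2-TZVP//B3LYP-D3(BJ)/def2-SVP in the gas phase. Turning to the climb itself, one set of structures, the saddle point and the minima on both sides as optimised at B3LYP-D3(BJ)/def2-SVP, gives a barrier in enthalpy above the minimum at the reactant end of the path in the gas phase of 37.2 kcal/mol at B3LYP-D3(BJ)/def2-SVP, 35.9 kcal/mol at B3LYP-D3(BJ)/6-31G(d), 47.9 kcal/mol at M06-2X/6-31G(d), 44.8 kcal/mol at ωB97X-D/def2-SVP and 40.7 kcal/mol at ωB97M-V/def2-TZVP. The blind forecast of 30.0 kcal/mol for the barrier in enthalpy above the minimum at the reactant end of the path at ωB97M-V/def2-TZVP//B3LYP-D3(BJ)/def2-SVP in the gas phase lies 10.7 kcal/mol under the calculated value.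

Next we go to the transition state itself, which has a single imaginary frequency of 442i cm-1. We go bond by bond, at the pace of the drawing, and we begin with the bond that the furan carbon gives up. The optimised structures give a C1-C2 distance of 1.44 Å at the reactant end of the path and then a C1-C2 distance of 1.49 Å at the transition state. The forecast of 1.62 Å for C1-C2 is 0.13 Å longer than the calculated value and counts as a hit.

Now the bond that the furan carbon is making. On the board we write a C1-N8 distance of 1.36 Å at the product end of the path and, beside it, a C1-N8 distance of 2.09 Å at the transition state. The forecast of 2.15 Å for C1-N8 is 0.06 Å longer than the calculated value and counts as a hit.

The two ring bonds that break remain. For the nitrogen-oxygen link we note an N8-O3 distance of 1.40 Å at the reactant end of the path and an N8-O3 distance of 1.93 Å at the transition state. The ring bond between C4 and O6 has a C4-O6 distance of 1.39 Å at the reactant end of the path and a C4-O6 distance of 2.02 Å at the transition state.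

Next we want a scale for the bonds themselves. Bond orders are Wiberg bond orders in the IAO basis and charges are IAO charges, at B3LYP-D3(BJ)/def2-SVP. The bond order of N8-O3 at the transition state, 0.36, is smaller than that of C1-C2, 0.90. The remaining two of the drawn changes stand at C1-N8 with a bond order of 0.20 at the transition state and C4-O6 with a bond order of 0.26. Among the bonds headed for double-bond character we find C2-O6 with a bond order of 1.46 and O3-C4 with a bond order of 1.63.

O3 and O6 end up in different products. Each atom gets its two numbers side by side on the board. The calculation has O3 with a charge of -0.21 e at the reactant end of the path and O3 with a charge of -0.31 e at the transition state. Across the ring we find O6 with a charge of -0.29 e at the reactant end of the path and O6 with a charge of -0.45 e at the transition state.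

Then the motion at the top of the climb. Of the stretching of the four forming and breaking bonds in the imaginary mode, N8-O3 makes up 43%, and of the stretching of the four forming and breaking bonds in the imaginary mode, C4-O6 makes up 36%. Of the stretching of the four forming and breaking bonds in the imaginary mode, C1-N8 makes up 21%, and of the stretching of the four forming and breaking bonds in the imaginary mode, C1-C2 makes up 0%.

Finally we ask how far each bond has come. C1-N8 has made 17% of its change in bond order at the transition state, and C1-C2 has made 18% of its change in bond order. N8-O3 has made 64% of its change in bond order, and C4-O6 has made 74% of its change in bond order. The forecaster's guess that N8-O3 would give way first does not hold by this measure, since C4-O6 is further along. Along the path the bonds change in one stage. On average the four forming and breaking bonds stand at 43% of their change in bond order at the transition state. The blind forecast that the transition state would be early does not hold: this is a central transition state.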